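Which bonds have to be made and broken in `N#CC[N:2]=[N+:8]=[N-:7].CCC[CH:1]=[CH2:6]>>CCC[C@@H:1]1[N:2](CC#N)[N:8]=[N:7][CH2:6]1`, and what should I allow for when I quote the barrier of this step?

Two bonds have to be made, N2-C1 and N7-C6. Of the bonds already drawn, N2-N8 drops to a single bond and C1-C6 drops to a single bond, and each of those pairs of atoms stays joined. The step drawn here, read from left to right, is a 1,3-dipolar cycloaddition of an azide to an alkene.

Take the azide on the left of the arrow. Its three nitrogens form a chain, N2, N8, N7. N2 stands at the inner end and carries a methylene carbon, and that carbon carries a cyano group. N8, in the middle, bears a formal positive charge, and N7, at the outer end, bears a formal negative charge. N8 and N7 are drawn with a double bond on both sides of the arrow.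

Now the alkene, a chain of five carbons. Its double bond joins C1 and C6. C6 is a methylene end with two hydrogens. C1 bears one hydrogen and a propyl chain. As drawn, the two partners meet end to end: N2 goes to C1, the substituted carbon, and N7 goes to C6, the unsubstituted one. At the saddle point the reacting atoms form a ring of five atoms.

What is new in the product is a neutral five-membered ring, running C1, N2, N8, N7, C6. N2 keeps its methylene carbon with the cyano group, and C1 keeps its propyl chain and is now a stereocentre, drawn as one configuration.

Barriers from the separated molecules, in electronic energy, in the gas phase, on geometries optimised at B3LYP-D3(BJ)/def2-SVP. At B3LYP-D3(BJ)/def2-SVP this step's barrier is 11.3 kcal/mol, at B3LYP-D3(BJ)/def2-TZVP 14.9 kcal/mol: a move by +3.6 kcal/mol. For that change the class's median is +4.2 kcal/mol over 443 steps computed alike; eight of ten lie between +3.4 kcal/mol and +5.3 kcal/mol; this step lies inside that span. Add the class's median to a barrier at B3LYP-D3(BJ)/def2-SVP: in eight of ten or more of these steps the sum lay within 1.1 kcal/mol of the barrier at B3LYP-D3(BJ)/def2-TZVP; on a next step of the class allow for as much. Held against this step: the sum, 15.5 kcal/mol, lies 0.6 kcal/mol from the barrier at B3LYP-D3(BJ)/def2-TZVP, 14.9 kcal/mol: inside the allowance.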